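A: The forecaster saw the structures, the bonds that change, the level, the medium and the question asked. It saw no number of the calculation. The drawing in front of it was `C[SiH2:2][CH2:4][C@H:1](c1ccc(Br)cc1)[F:7]>>C[SiH2:2][F:7].Brc1ccc([CH:1]=[CH2:4])cc1`.

B: What can anyone read off that drawing?

A: The step drawn here, read from left to right, is a four-centre beta-elimination of a 2-substituted ethylsilane. Si2 carries a methyl group and C4. C1 carries F7, C4 and a ring with bromine in the para position. Si2-F7 forms, Si2-C4 and C1-F7 break, and C4-C1 rises to a double bond.

B: What did the forecaster build on those groups?

A: The forecaster reasoned that the ring on C1 would spread a positive charge as C1-F7 lengthened. It reasoned that silicon would help carry that charge from its place on C4. The forecaster concluded that fluorine would leave C1 ahead of the break in Si2-C4, and that fluorine would bridge toward silicon.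

B: And what would that mean for the barrier?

A: The forecaster argued that the bonds at stake were strong, and that the help at C1 would keep the cost in check. It guessed a figure for the barrier from those terms.

B: Did it commit on the geometry too?

A: The forecaster expected C1-F7 to stretch further in proportion than Si2-C4, and it guessed a length for each at the transition state. The forecaster reasoned that the new silicon-fluorine bond would more than pay for the two bonds lost. The forecaster judged that this driving force and the cation-like character would make the transition state central.

B: Then to the calculation. How high is the barrier?

A: Unless something else is named, barriers are counted from the reactant at its lowest located minimum and given in electronic energy, in the gas phase, at ωB97M-V/def2-TZVP//B3LYP-D3(BJ)/def2-SVP. The climb comes to a 31.7 kcal/mol barrier in electronic energy above the reactant at its lowest located minimum at ωB97M-V/def2-TZVP//B3LYP-D3(BJ)/def2-SVP in the gas phase. The blind forecast of 33.0 kcal/mol for the barrier in electronic energy above the reactant at its lowest located minimum at ωB97M-V/def2-TZVP//B3LYP-D3(BJ)/def2-SVP in the gas phase proved 1.3 kcal/mol too high, which counts as a hit.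

B: And the balance between the two sides?

A: For the step as drawn, the calculation has a reaction energy of -15.2 kcal/mol in electronic energy between the separate, relaxed molecules of the two sides at ωB97M-V/def2-TZVP//B3LYP-D3(BJ)/def2-SVP in the gas phase.

B: What does the saddle point look like?

A: It has a single imaginary frequency of 434i cm-1. Take the silicon-carbon bond, with Si2-C4 at 1.91 Å at the reactant end of the path and Si2-C4 at 2.07 Å at the transition state. The forecast of 2.25 Å for Si2-C4 proved 0.18 Å too long.

B: And the bond from carbon to fluorine?

A: The optimised structures give C1-F7 at 1.39 Å at the reactant end of the path and C1-F7 at 1.93 Å at the transition state. The forecast of 1.95 Å for C1-F7 proved 0.02 Å too long, which counts as a hit.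

B: Where does the fluorine stand relative to silicon?

A: The new contact shows Si2-F7 at 1.91 Å, against Si2-F7 at 1.64 Å at the product end of the path. C1-F7 makes up 61% of the stretching of the three forming and breaking bonds in the imaginary mode. For what comes next, bond orders are Wiberg bond orders in the IAO basis and charges are IAO charges, at B3LYP-D3(BJ)/def2-SVP.

B: How far have the bonds come at the saddle point?

A: The structure there carries Si2-F7 with a bond order of 0.32 at the transition state, Si2-C4 with a bond order of 0.57 and C1-F7 with a bond order of 0.29. The carbon-carbon link shows C4-C1 with a bond order of 1.28. C1-F7 has covered 67% of the way to its product bond order, and Si2-C4 has covered 36% of the way to its product bond order.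

B: And the transition state as a whole?

A: The three forming and breaking bonds have made 50% of their change in bond order on average. The blind forecast that the transition state would be central holds: the transition state is central.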